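`CS[C:1](=[S:7])[O:9][C@@H:6](C#N)[CH2:5]C(F)(F)F`

A cyano group sits on C6 and a trifluoromethyl group on its neighbour C5 in the reaction as drawn: `CS[C:1](=[S:7])[O:9][C@@H:6](C#N)[CH2:5]C(F)(F)F>>CS[C:1]([SH:7])=[O:9].N#C/[CH:6]=[CH:5]/C(F)(F)F`. The step drawn here, read from left to right, is a Chugaev elimination.

What is the molecule on the left? It is a dithiocarbonate ester. C1 carries a methylsulfanyl group, a double bond to S7 and a single bond to O9, and O9 leads on to C6. Besides the cyano group, C6 bears one hydrogen and is a stereocentre. C5 is a methylene carbon between C6 and the trifluoromethyl group, and H5 is one of its two hydrogens.

What stands on the right? There are two molecules. One is a dithiocarbonate, with a methylsulfanyl group on C1 and with the former H5 now on S7. The other is an alkene, with the cyano group on C6 and the trifluoromethyl group on C5, drawn trans across the double bond.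

Which bonds change? H5-S7 is new, while H5-C5 and C6-O9 are gone. C5-C6 rises to a double bond, O9-C1 rises to a double bond, and C1-S7 drops to a single bond. At the transition state, H5, S7, C1, O9, C6 and C5 form a ring of six atoms.

Each reaction energy is taken between the separate, relaxed molecules of the two sides; electronic energies in the gas phase are used throughout; one set of geometries, optimised at B3LYP-D3(BJ)/def2-SVP, serves both levels. At M06-2X/def2-TZVP this step's reaction energy is 10.0 kcal/mol; at ωB97M-V/def2-TZVP it is 9.4 kcal/mol: the reaction energy shifts by -0.6 kcal/mol. In this class, with 224 steps counted, the same change of level shifts the reaction energy by -0.8 kcal/mol in the median, by -1.3 kcal/mol to -0.3 kcal/mol in eight of ten; this step is among those counted and lies inside that span. As to a further step of the class, the class's rule gives that step's reaction energy at ωB97M-V/def2-TZVP as the one at M06-2X/def2-TZVP less 0.8 kcal/mol, with a margin of 0.5 kcal/mol, as far as that span reaches from the median; it is the shift's spread that the margin measures: how near either level comes to the true value is another matter; the margin, 0.5 kcal/mol, is more than half of the median's 0.8 kcal/mol: the rule tells which way the reaction energy shifts rather than by how much. For this step the rule yields 10.0 kcal/mol less 0.8 kcal/mol, that is 9.2 kcal/mol, where ωB97M-V/def2-TZVP gives 9.4 kcal/mol, 0.2 kcal/mol away, inside the margin; without the median shift the two values lie 0.6 kcal/mol apart.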